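Which bonds have to be made and broken in `C[Se@@:2](=[O:9])[CH2:7]/[CH:6]=[CH:3]/C1CC1>>C[Se:2][O:9][C@H:3](C1CC1)[CH:6]=[CH2:7]`? You have to make C3-O9 and break C7-Se2. The step drawn here, read from left to right, is a [2,3]-sigmatropic rearrangement of an allylic sulfoxide or selenoxide (the Mislow-Evans type).

Now take the reactant atom by atom. What is it? It is an allylic selenoxide. Se2 carries a methyl group, the oxygen O9 on a drawn double bond, and the methylene carbon C7, and the drawing marks Se2 as a stereocentre. From C7 the chain runs to C6, which carries one hydrogen and is joined to C3 by a double bond, drawn trans. What sits at the other end of that double bond? C3 carries one hydrogen and a cyclopropyl ring, a ring of three carbons. None of the bonds in that ring changes in this step.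

Where does the oxygen go? O9 stands on Se2, and C3 lies three bonds along the chain from Se2. The new bond C3-O9 joins these two ends. At the saddle point the reacting atoms Se2, O9, C3, C6 and C7 form a ring of five atoms. Three further bonds change their order: C6-C7 rises to a double bond, C3-C6 drops to a single bond, and Se2-O9 drops to a single bond.

What do you have in the product? Se2 now bears the methyl group and O9, and O9 links it to C3. C3 now bears O9, its hydrogen, the cyclopropyl ring and a vinyl group built from C6 and C7. The drawing marks C3 as the stereocentre, and Se2 is no longer one.

The geometries come from B3LYP-D3(BJ)/def2-SVP; the barriers, electronic energies in the gas phase, count from the reactant at its lowest located minimum. -0.2 kcal/mol: by so much this step's barrier moves from M06-2X/def2-TZVP, 17.0 kcal/mol, to ωB97M-V/def2-TZVP, 16.8 kcal/mol. For that change the class's median is +0.4 kcal/mol over 99 steps computed alike; eight of ten lie between -0.2 kcal/mol and +1.0 kcal/mol; this step lies at the lower edge of that span. Between M06-2X/def2-TZVP and ωB97M-V/def2-TZVP the class's median move is small, +0.4 kcal/mol: on a next step of this class computed alike it is the allowance that counts: 0.6 kcal/mol around the barrier at M06-2X/def2-TZVP with the median added, as in eight of ten or more of these steps. For this step the sum is 17.4 kcal/mol and the barrier at ωB97M-V/def2-TZVP 16.8 kcal/mol: 0.6 kcal/mol apart, within the allowance; with nothing added the two barriers lie 0.2 kcal/mol apart; this step is one of the 99 steps counted.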